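How far along its path does the saddle point of this step lie, and how does that stand among steps of its kind?

Let us begin at the reactant end of the path, before any bond has started to change, with the reaction as drawn: `C/[N+:1]([CH2-:3])=[CH:5]\C#N.CC(=O)[C:8]#[CH:2]>>CC(=O)[C:8]1=[CH:2][C@H:5](C#N)[N:1](C)[CH2:3]1`. As drawn, from left to right, this step is a 1,3-dipolar cycloaddition of an azomethine ylide to an alkyne.

Take the left-hand molecule, the ylide. It is a chain of three atoms, C3, N1 and C5, with the nitrogen in the middle. C3 is a methylene end and carries the formal negative charge. N1 carries the formal positive charge and bears a methyl group. C5 is joined to N1 by the drawn double bond, and it bears one hydrogen and a cyano group. The two ends of the chain therefore differ: one carries two hydrogens, the other a hydrogen and the cyano group.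

Now the right-hand molecule, the alkyne. Its triple bond joins C8 and C2. C2 is the terminal carbon and bears one hydrogen. C8 bears an acetyl group, whose carbonyl carbon stands directly on it.

Which atoms meet? Read the labels in the product. Two new bonds form: C5-C2 joins the cyano-bearing end of the chain to the terminal alkyne carbon, and C3-C8 joins the methylene end to the acetyl-bearing alkyne carbon. No bond breaks. C2-C8, a triple bond in the reactant, is a double bond in the product. The double bond drawn between the nitrogen and its cyano-bearing carbon is a single bond in the product, and the formal charges are gone from the drawing.

Walk around the product: N1, C3, C8, C2, C5 and back to N1 make a five-membered ring. The nitrogen still bears its methyl group, and C5 is drawn as a stereocentre with one defined configuration. At C5-C2 the cyano group stands on C5 and a hydrogen on C2; at C3-C8 the acetyl group stands on C8 and two hydrogens on C3.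

Counted from the complex of the two partners, the energies are electronic, at B3LYP-D3(BJ)/def2-SVP in the gas phase; how far a bond has come is measured by the share made of its change in Wiberg bond order from end to end of the path. The step has a barrier of 4.1 kcal/mol and a reaction energy of -65.9 kcal/mol. The saddle point has C5-C2 at 2.30 Å (bond order 0.27) and C3-C8 at 2.55 Å (bond order 0.17). There the two forming bonds have come 22% of their way on the mean; in its class, 123 steps computed alike, the median is 21% and eight of ten lie between 15% and 23%: this step lies at the upper edge of that span. Of these steps the half with a reaction energy of -67.2 kcal/mol or under has its saddle points at a median of 19%, the other half at 22%: in this class the bonds have come less far at the saddle points of the more downhill steps; this step is of the less downhill half. Its class beside two others computed alike, in the order of their median reaction energies; each gives that median and the median of how far the bonds have come at the saddle points: this step's class, 123 steps: -67.2 kcal/mol, 21%; a [2+2] cycloaddition of two ketenes to a 4-alkylidene beta-lactone (the diketene type), 251 steps: -30.8 kcal/mol, 33%; a retro-hetero-Diels-Alder loss of carbon dioxide from a 3,6-dihydro-2-pyranone to a diene, 409 steps: -0.4 kcal/mol, 53%.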